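`CO[C-:4]([CH:9]=[CH2:3])[N+:5]#[C:2]C>>CO[C:4]1=[CH:9][CH2:3][C:2](C)=[N:5]1`

`C[Si](C)(C)[C-:4]([CH:9]=[CH2:3])[N+:5]#[C:2]C>>C[Si](C)(C)[C:4]1=[CH:9][CH2:3][C:2](C)=[N:5]1`

As drawn, from left to right, either reaction is a 1,5-electrocyclisation of a C-vinyl nitrile ylide.

The two structures differ in one group, the group on C4: the methoxy member carries a methoxy group there, bound through oxygen, and the trimethylsilyl member carries a trimethylsilyl group, bound through silicon. The rest of the drawing is the same in both. Each reactant is an open chain. C4 bears the formal negative charge and is bonded to N5, which bears the formal positive charge and is triply bonded to C2, and C2 carries a methyl group. C4 also carries the vinyl unit, in which C9 is joined to the terminal methylene carbon C3. In both reactions one new bond, C2-C3, forms and closes the chain; no bond breaks as drawn. C9-C3 drops to a single bond, and C4-C9 rises to a double bond. The varied group stands on neither end of the new bond: C9 lies between C4 and C3, and N5 lies between C4 and C2. C4 is one end of C4-C9. Each product is a neutral five-membered ring of C4, C9, C3, C2 and N5, with C3 as its methylene carbon, a double bond between C2 and N5, the methyl group on C2 and the varied group on C4.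

Gaps of 1.0 kcal/mol or less are left uncalled; either member's barrier starts from the reactant at its lowest located minimum; the level and the medium stay the same throughout: B3LYP-D3(BJ)/def2-SVP, in the gas phase; both kinds of energy rest on the geometries computed at B3LYP-D3(BJ)/def2-SVP, and the harmonic frequencies are computed there too; 298.15 K and 1 atm, ideal gas, are the conditions of the free energies.

In electronic energy the calculation gives 10.1 kcal/mol for the methoxy member and 14.9 kcal/mol for the trimethylsilyl member; between the two lies a gap of 4.8 kcal/mol, the methoxy member being the lower.

The barriers in free energy are 11.1 kcal/mol for the methoxy member and 14.8 kcal/mol for the trimethylsilyl member; the gap is 3.7 kcal/mol, and the lower barrier is the methoxy member's.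

The barriers move by +1.0 kcal/mol for the methoxy member and by -0.1 kcal/mol for the trimethylsilyl member between electronic energy and free energy; the trimethylsilyl member's barrier less the methoxy member's makes a gap of +4.8 kcal/mol before the change and of +3.7 kcal/mol after, a move of 1.1 kcal/mol.

Among 112 counted pairs that 98 reactions of the class form, a single barrier moves by a median of 0.8 kcal/mol, the gap of a pair by a median of 0.4 kcal/mol, signs left aside; eight of ten gaps keep within 1.1 kcal/mol; 57 of the pairs have a gap that is called in electronic energy: in free energy the order is kept in 43 of these, turned round in 1 and too close to call in 13; this pair is one of those counted.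

If a further pair of this class is in question, carry the gap over from electronic energy to free energy unchanged and allow 1.1 kcal/mol, which covers eight cases of ten; against a gap's 0.4 kcal/mol, a barrier's own median move is 0.8 kcal/mol: twice as much or more; these numbers leave aside how near the harmonic treatment comes to the truth.

For this pair the gap's move is 1.1 kcal/mol: within the 1.1 kcal/mol of eight in ten; the order of the two holds, with the methoxy member the lower in electronic energy as in free energy.

How often such an estimate holds was counted on some computed cases of the class; for further cases it may hold less often.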